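`N#CC[N:8]=[N+:1]=[N-:5].CC(=O)N[C:3](C)=[CH2:7]`

Two bonds have to be made: N8-C7 forms and N5-C3 forms. Nothing is cut outright. I start from that.

The azide is `N#CC[N:8]=[N+:1]=[N-:5]`. N8 carries the cyanomethyl group, N1 sits in the middle with the positive formal charge, N5 is the terminal nitrogen with the negative one. The alkene is `CC(=O)N[C:3](C)=[CH2:7]`. C7 is the methylene end. C3 carries a methyl group and the acetamide nitrogen.

I pair the ends. N8 goes to C7, N5 goes to C3. As drawn, C7-C3 drops to a single bond, and so does N8-N1. The formal charges on N1 and N5 are gone in the product, `CC(=O)N[C@@:3]1(C)[N:5]=[N:1][N:8](CC#N)[CH2:7]1`. That molecule holds a ring of five atoms, with C3 now a stereocentre bearing four different neighbours.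

At the saddle point the reacting atoms form a ring of five atoms: N8, N1, N5, C3, C7. I commit to that picture and move to energies.

The convention comes before any number: what follows is electronic energy at B3LYP-D3(BJ)/def2-SVP in the gas phase wherever nothing else is named, with each barrier counted from the separated molecules. The saddle point and the minima on both sides were optimised there. Every other level is a single point on those geometries.

What is open? How does the barrier differ once I leave the level of the geometries? Which way does each shift go, and by how much?

I take the shifts one at a time, beginning with the other basis set under the same functional. Set against B3LYP-D3(BJ)/def2-SVP, B3LYP-D3(BJ)/6-31G(d)//B3LYP-D3(BJ)/def2-SVP lowers the barrier, counted from the separated molecules, by 1.2 kcal/mol, both in electronic energy in the gas phase.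

Next level. Set against B3LYP-D3(BJ)/def2-SVP, M06-2X/6-31G(d)//B3LYP-D3(BJ)/def2-SVP raises the barrier, counted from the separated molecules, by 3.0 kcal/mol, both in electronic energy in the gas phase.

Then the two levels built on the third functional. Set against B3LYP-D3(BJ)/def2-SVP, PBE0-D3(BJ)/def2-SVP//B3LYP-D3(BJ)/def2-SVP moves the barrier, counted from the separated molecules, by 0.1 kcal/mol, which counts as about the same, both in electronic energy in the gas phase.

Its partner comes next. Set against B3LYP-D3(BJ)/def2-SVP, PBE0-D3(BJ)/def2-TZVP//B3LYP-D3(BJ)/def2-SVP raises the barrier, counted from the separated molecules, by 3.9 kcal/mol, both in electronic energy in the gas phase.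

One level remains. Set against B3LYP-D3(BJ)/def2-SVP, ωB97M-V/def2-TZVP//B3LYP-D3(BJ)/def2-SVP raises the barrier, counted from the separated molecules, by 6.0 kcal/mol, both in electronic energy in the gas phase.

Now the barriers themselves, in the same order: with the saddle point and the minima on both sides kept as optimised at B3LYP-D3(BJ)/def2-SVP, the barrier in electronic energy above the separated molecules in the gas phase comes to 11.4 kcal/mol at B3LYP-D3(BJ)/def2-SVP, 10.2 kcal/mol at B3LYP-D3(BJ)/6-31G(d), 14.4 kcal/mol at M06-2X/6-31G(d), 11.5 kcal/mol at PBE0-D3(BJ)/def2-SVP, 15.3 kcal/mol at PBE0-D3(BJ)/def2-TZVP and 17.4 kcal/mol at ωB97M-V/def2-TZVP.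

How much energy does ring closure release? I ask it at the level of the geometries and then at one other. The computed answer is a -31.4 kcal/mol reaction energy in electronic energy between the separate, relaxed molecules of the two sides at B3LYP-D3(BJ)/def2-SVP in the gas phase.

For the level I took last among the shifts, the single points give a -35.5 kcal/mol reaction energy in electronic energy between the separate, relaxed molecules of the two sides at ωB97M-V/def2-TZVP//B3LYP-D3(BJ)/def2-SVP in the gas phase.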